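`COC(OC)/[C:6](=[N:5]\C)[O:1][c:7]1ccccc1`

C7-N5 and C7-O1 are the two bonds to be made and broken in `COC(OC)/[C:6](=[N:5]\C)[O:1][c:7]1ccccc1>>COC(OC)[C:6]([N:5](C)[c:7]1ccccc1)=[O:1]`. The step drawn here, read from left to right, is a Chapman rearrangement.

The reactant, `C/[N:5]=[C:6](/[O:1][c:7]1ccccc1)C(OC)OC`, is an aryl imidate. Its central carbon, C6, has three partners: N5 through a double bond, O1 through a single bond, and the carbon of a dimethoxymethyl group. N5 carries a methyl group besides its link to C6. O1 joins C6 to C7, and C7 is one carbon of a phenyl ring. The product, `COC(OC)[C:6](=[O:1])[N:5](C)[c:7]1ccccc1`, is a tertiary amide. In it C6 has a double bond to O1 and a single bond to N5, and N5 bears three carbon substituents: C6, the methyl group and C7 of the phenyl ring. The two species are isomers, with the same atoms on each side of the arrow.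

The account of the step can be read from these two drawings. C7-O1 breaks, which leaves O1 with C6 as its sole partner. C7-N5 forms at the ring carbon that held O1, so the phenyl group keeps its point of attachment and changes its partner from oxygen to nitrogen. Between these two atoms, O1-C6 rises to a double bond and C6-N5 drops to a single bond. Those two bonds remain in place and change in order, and neither counts among the bonds made or broken.

As for what stands at the reacting atoms, C7 has two ring carbons as neighbours, each bearing a hydrogen, and the phenyl ring carries no substituent at any of its other positions. Next to C6 stands the carbon of the dimethoxymethyl group, which holds one hydrogen and two methoxy groups. N5 bears its methyl group in both structures. Both methoxy groups and that methyl group are drawn alike on each side of the arrow.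

Counted from the minimum at the reactant end of the path, the energies are electronic, at B3LYP-D3(BJ)/def2-SVP in the gas phase; how far a bond has come is measured by the share made of its change in Wiberg bond order from end to end of the path. This step's barrier is 40.5 kcal/mol and its reaction energy -17.1 kcal/mol. The saddle point has C7-N5 at 1.84 Å (bond order 0.50) and C7-O1 at 1.72 Å (bond order 0.56). 46%: so far, on the mean, the two forming and breaking bonds have come at the saddle point; over 111 steps of the class, computed alike, the median is 46%, and the middle eight tenths run from 45% to 47%: this step lies at that median. Of these steps the half with a reaction energy of -18.7 kcal/mol or under has its saddle points at a median of 46%, the other half at 46%: within a point of each other: in this class the two halves do not part; this step is of the less downhill half. Beside two other classes computed alike, from the most downhill on, each with its median reaction energy and the median of how far the bonds have come at its saddle points: 47 steps of the kind a 1,3-dipolar cycloaddition of a nitrile ylide to an alkyne: -91.4 kcal/mol, 16%; this step's own class, 111 steps: -18.7 kcal/mol, 46%; 329 steps of the kind a four-electron ring opening of a 1-azetine: -6.0 kcal/mol, 47%. On a next step of this step's class allow for one point to either side of the class's median: eight of ten or more of its steps lie within that.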